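Note to self on `CC[CH:3]=[N+:5]=[N-:7].CS[CH:2]=[CH2:4]>>CC[C@@H:3]1[N:5]=[N:7][CH2:4][C@H:2]1SC`. Start with the drawn structures. In `CC[CH:3]=[N+:5]=[N-:7]` the diazo carbon C3 bears an ethyl group and is joined to N5, which is joined to the terminal N7. In `CS[CH:2]=[CH2:4]` the alkene carbon C2 bears the methylthio group, and C4 is a plain methylene end. C3-C2 forms and N7-C4 forms, so a ring closes, and the reacting atoms form a ring of five at the transition state. The product `CC[C@@H]1N=NC[C@H]1SC` has ethyl and methylthio on neighbouring ring carbons.

What would one expect without numbers? The forecaster reasoned that the ethyl group should add a little to the climb. It thought that the methylthio group would do little to help the alkene meet this dipole. The forecaster judged that both partners should be only mildly polarised, so it expected an ordinary barrier for a reactive dipole on an uncrowded alkene. For the reaction energy, the forecaster reasoned that two pi bonds would turn into two sigma bonds, and it expected a strong release of energy.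

Convention before any energy: unless something else is named, an energy here is an electronic energy at ωB97M-V/def2-TZVP on geometries from B3LYP-D3(BJ)/def2-SVP in the gas phase, and a barrier is counted from the separated molecules. For the saddle point the calculation gives a barrier of 17.0 kcal/mol in electronic energy above the separated molecules at ωB97M-V/def2-TZVP//B3LYP-D3(BJ)/def2-SVP in the gas phase. On the height of the climb, the blind forecast of 14.0 kcal/mol for the barrier in electronic energy above the separated molecules at ωB97M-V/def2-TZVP//B3LYP-D3(BJ)/def2-SVP in the gas phase came out 3.0 kcal/mol too low. The product side comes out with a -39.6 kcal/mol reaction energy in electronic energy between the separate, relaxed molecules of the two sides at ωB97M-V/def2-TZVP//B3LYP-D3(BJ)/def2-SVP in the gas phase. The blind forecast of -40.0 kcal/mol for the reaction energy in electronic energy between the separate, relaxed molecules of the two sides at ωB97M-V/def2-TZVP//B3LYP-D3(BJ)/def2-SVP in the gas phase came out 0.4 kcal/mol too low, which counts as a hit.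

Now the kinds of energy. Going from electronic energy to electronic energy with zero-point energy at B3LYP-D3(BJ)/def2-SVP in the gas phase raises the barrier, counted from the separated molecules, by 1.3 kcal/mol. With zero-point energy that means a barrier of 18.2 kcal/mol in electronic energy with zero-point energy above the separated molecules at ωB97M-V/def2-TZVP//B3LYP-D3(BJ)/def2-SVP in the gas phase. Next, going from electronic energy to enthalpy at B3LYP-D3(BJ)/def2-SVP in the gas phase moves the barrier, counted from the separated molecules, by 0.7 kcal/mol, which counts as about the same. The free energy of activation is the free energy of the saddle point minus that of the starting molecules, at a stated temperature and standard state. Here it comes as a barrier of 30.7 kcal/mol in free energy (harmonic, 1 atm) above the separated molecules at ωB97M-V/def2-TZVP//B3LYP-D3(BJ)/def2-SVP in the gas phase. Treating the low modes differently, I find a barrier of 31.2 kcal/mol in free energy (low modes after Grimme, 1 atm) above the separated molecules at ωB97M-V/def2-TZVP//B3LYP-D3(BJ)/def2-SVP in the gas phase. Changing the standard state as well leaves a barrier of 29.3 kcal/mol in free energy (low modes after Grimme, 1 M) above the separated molecules at ωB97M-V/def2-TZVP//B3LYP-D3(BJ)/def2-SVP in the gas phase.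

Last, the same geometries at other levels: on the geometries optimised at B3LYP-D3(BJ)/def2-SVP, the saddle point's and those of the minima on both sides, the barrier in electronic energy above the separated molecules in the gas phase comes to 13.2 kcal/mol at B3LYP-D3(BJ)/def2-SVP, 15.8 kcal/mol at M06-2X/6-311+G(d,p), 12.6 kcal/mol at PBE0-D3(BJ)/def2-SVP, 16.4 kcal/mol at ωB97X-D/def2-SVP and 17.0 kcal/mol at ωB97M-V/def2-TZVP.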